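How does this long-chain amide add to cyclopentadiene, how high is the barrier, and what do the new bonds look like at the transition state?

Let us begin with the drawn structures: `C(CCC#CC#CC)C/[CH:6]=[CH:2]/C(=O)NC[C@@H](C)CC.[CH:7]1=[CH:4]C[CH:9]=[CH:5]1>>CC#CC#CCCCC[C@H:6]1[C@@H:9]2C[C@H:4]([C@@H:2]1C(=O)NC[C@H](CC)C)[CH:7]=[CH:5]2`. On the left stands the substrate, with a double bond between C6 and C2. C2 carries the amide group through its carbonyl carbon, and C6 carries a chain of methylene groups that leads out to two triple bonds. Its partner is a five-membered ring with two double bonds, one between C9 and C5 and one between C7 and C4. The C5-C7 bond joins those two, and a methylene group lies between C4 and C9. On the right, C6-C9 and C2-C4 are new bonds. C6-C2 turns into a single bond, C9-C5 and C7-C4 drop to single bonds, and C5-C7 becomes double.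

This is a Diels-Alder reaction.

Before any number, take someone who reads only these structures. The forecaster was shown the drawings, the changing bonds, the method and the questions, but no number. The forecaster reasoned that the amide carbonyl on C2 would activate the alkene only moderately, because the nitrogen lone pair would donate into it. The forecaster argued that the alkyl chain on C6 should hinder approach at that carbon and raise the barrier. The forecaster expected cyclopentadiene to need little distortion. The forecaster assumed that an electronic energy counted from separated molecules would leave out the entropy penalty and would benefit from attractive contacts between the partners. From these points the forecaster inferred its value for the barrier.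

For the lengths, the forecaster reasoned that the lowest empty orbital would have its largest coefficient on C6, the carbon remote from the carbonyl. The forecaster expected C6-C9 to be the shorter of the two forming bonds and C2-C4 the longer. The forecaster also thought that the chain on C6 would partly offset the polarisation of the alkene, so the gap between the two lengths should be smaller than it would be without that chain.

Now we can turn to the calculation.

Behind both energies and geometries stands a neural network potential, OrbMol v2. The potential approximates ωB97M-V with def2-TZVPD. Energies and geometries both include a correction from a small network trained on related steps at the potential's target DFT level.

Numbers mean gas-phase electronic energy, counted from the separate molecules.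

First, the height. The two reactants face an activation barrier of 11.3 kcal/mol. The blind forecast of 14.0 kcal/mol for the barrier turned out 2.7 kcal/mol too high. One initial conformer lies behind the barrier.

For the step as a whole, the computation gives a reaction energy of -33.5 kcal/mol between the separated, relaxed molecules of the two sides.

Next, the transition state itself, and what each bond looks like in that one picture. GFN2-xTB supplied the Wiberg bond orders and the charges.

In the alkene of the substrate and the ring's old double bond on the C9 side, the saddle point has a C6-C2 bond order of 1.46 at the transition state and a C9-C5 bond order of 1.44. The remaining ring bonds come with a C5-C7 bond order of 1.40 and a C7-C4 bond order of 1.49. The two new bonds carry a C6-C9 bond order of 0.37 and a C2-C4 bond order of 0.28.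

Now the distances. In the product, the new bonds stand at a C6-C9 distance of 1.56 Å at the product end and a C2-C4 distance of 1.57 Å in the path's last minimum.

Back in the picture of the saddle point, the bond at C6 shows a C6-C9 separation of 2.12 Å at the saddle point. The forecast of 2.17 Å for C6-C9 turned out 0.05 Å too long.

At the other end of the alkene, C2-C4 at the transition state, 2.29 Å, is longer than C6-C9, 2.12 Å. The blind guess of 2.31 Å for C2-C4 at the saddle point ended up 0.02 Å too long. The carbonyl group on the alkene lies away from the diene (exo), and the other approach is not told here.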